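On seeing `CCC/[CH:3]=[CH:4]/[C:1](C)(C)[O:2][C:5]#[N:7]>>CCC[C@H:3]([CH:4]=[C:1](C)C)[N:7]=[C:5]=[O:2]`, the forecaster thought that the cyanate group would shift across the allyl unit in a single move. As drawn, from left to right, this step is a [3,3]-sigmatropic rearrangement of an allylic cyanate or thiocyanate to an isocyanate or isothiocyanate.

In the drawn reactant, O2 joins the tertiary carbon C1, with its two methyl groups, to the cyano carbon C5. C5 is tied to N7 by a triple bond. C3 and C4 hold the double bond, and the propyl chain stands on C3. The oxygen end of the group has to let go of C1, and the nitrogen end has to reach C3 at the other end of the allyl unit. So N7-C3 forms and O2-C1 breaks. C1-C4 rises to a double bond, C4-C3 drops to a single bond, C5-O2 rises to a double bond, and N7-C5 drops to a double bond. The product carries the isocyanate group on C3, which is now a stereocentre.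

The forecaster reasoned that the two methyl groups would help C1 carry positive charge in a stretched carbon-oxygen bond. It argued that the oxygen should part easily, since the cyanate would become a strongly stabilized isocyanate. It concluded that the product would lie much lower than the reactant and that the barrier should stay below that of a less activated allyl shift. It pictured a carbon-oxygen bond largely broken at the saddle point and a nitrogen-carbon bond only weakly developed. The forecaster expected a structure closer to the reactant than to the product, with the forming bond still long, and so an early transition state. It guessed one figure for the barrier and one for each of these two distances.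

Now the energies. What follows is electronic energy at B3LYP-D3(BJ)/def2-TZVP on geometries from B3LYP-D3(BJ)/def2-SVP in the gas phase, with each barrier counted from the reactant at its lowest located minimum, wherever nothing else is named. Over the whole step, the calculation sets a -25.8 kcal/mol reaction energy in electronic energy between the reactant and the product, each at its lowest located minimum at B3LYP-D3(BJ)/def2-TZVP//B3LYP-D3(BJ)/def2-SVP in the gas phase. Next the climb itself. Keeping the structures of the saddle point and of the minima on both sides as B3LYP-D3(BJ)/def2-SVP gave them, the barrier in electronic energy above the reactant at its lowest located minimum in the gas phase is 9.3 kcal/mol at B3LYP-D3(BJ)/def2-SVP, 10.8 kcal/mol at B3LYP/6-31G(d), 15.0 kcal/mol at ωB97M-V/def2-TZVP, 16.0 kcal/mol at ωB97X-D/def2-SVP and 7.4 kcal/mol at B3LYP-D3(BJ)/def2-TZVP. The blind forecast of 21.0 kcal/mol for the barrier in electronic energy above the reactant at its lowest located minimum at B3LYP-D3(BJ)/def2-TZVP//B3LYP-D3(BJ)/def2-SVP in the gas phase proved 13.6 kcal/mol too high.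

Surroundings are the next question. Going from the gas phase to the SMD (solvation model based on density) continuum model of toluene at B3LYP-D3(BJ)/def2-SVP, in electronic energy, lowers the barrier, counted from the reactant at its lowest located minimum, by 1.4 kcal/mol. Going from the gas phase to the SMD (solvation model based on density) continuum model of acetonitrile at B3LYP-D3(BJ)/def2-SVP, in electronic energy, lowers the barrier, counted from the reactant at its lowest located minimum, by 2.9 kcal/mol.

Now the saddle point, where C1, O2, C5, N7, C3 and C4 form a ring of six atoms. The structure there has a single imaginary frequency of 188i cm-1.

Take the new bond from its finished form backward. The product has an N7-C3 distance of 1.46 Å at the product end of the path. The optimised saddle point has an N7-C3 distance of 2.53 Å at the transition state. The forecast of 2.30 Å for N7-C3 proved 0.23 Å too short.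

Turn to the bond that is lost. The reactant starts with an O2-C1 distance of 1.51 Å at the reactant end of the path, and the saddle point shows an O2-C1 distance of 2.14 Å at the transition state. The forecast of 1.95 Å for O2-C1 proved 0.19 Å too short. In the motion across the saddle point, O2-C1 makes up 59% of the stretching of the two forming and breaking bonds in the imaginary mode, and N7-C3 makes up 41% of the stretching of the two forming and breaking bonds in the imaginary mode.

How far have the bonds come? For this question, by bond order is meant the Wiberg bond order in the IAO basis, by charge the IAO charge, at B3LYP-D3(BJ)/def2-SVP. The two bonds on the drawing stand at an N7-C3 bond order of 0.14 at the transition state and an O2-C1 bond order of 0.25. On the cyanate side the structure shows a C5-O2 bond order of 1.52 and an N7-C5 bond order of 2.39. On the allyl side it shows a C1-C4 bond order of 1.34 and a C4-C3 bond order of 1.56. The oxygen end of the group has -0.31 e on O2 at the reactant end of the path and -0.43 e on O2 at the transition state. The nitrogen end has -0.33 e on N7 at the reactant end of the path and -0.44 e on N7 at the transition state.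

Measured against the whole path, N7-C3 has made 15% of its change in bond order. O2-C1 has made 68% of its change in bond order, and on average the two forming and breaking bonds stand at 41% of their change in bond order. At the transition state, O2-C1 is further along than N7-C3, with a synchronicity of 0.35 at the transition state. The blind forecast that the transition state would be early does not hold: the saddle point is central.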